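`Fc1ccccc1[C:4](=[O:6])[SiH3:9]>>Fc1ccccc1[C:4][O:6][SiH3:9]`

`c1coc([C:4](=[O:6])[SiH3:9])n1>>c1coc([C:4][O:6][SiH3:9])n1`

Read from left to right, both reactions drawn here are of one class: each is a 1,2-shift of silicon from carbon to oxygen in an acylsilane.

Both reactions share one reacting unit: a carbonyl carbon C4, double-bonded to the oxygen O6 and singly bonded to the silicon Si9 of a silyl group that carries three hydrogens. C4 bears no hydrogen in either reactant or in either product. In both reactions the new bond Si9-O6 forms, Si9-C4 breaks, and C4-O6 drops to a single bond. The one group that is changed is the ring on C4: it stands directly on an atom that loses a bond, and its own link to C4 is drawn single on both sides. In the 2-fluorophenyl member this group is a six-membered benzene ring, attached through one ring carbon, with a fluorine on the neighbouring ring carbon. In the oxazol-2-yl member it is a five-membered ring holding one oxygen and one nitrogen, attached through the carbon that lies between those two ring atoms. Each product is a siloxycarbene: C4 bears two bonds, one to the ring and one to O6, and O6 links C4 to Si9, which keeps its three hydrogens.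

The barriers are given in electronic energy, in the gas phase; two barriers that lie 1.0 kcal/mol or less apart count as too close to call; each structure is the one optimised at B3LYP-D3(BJ)/def2-SVP, whatever the level of its energy; both members' barriers are counted from the reactant at its lowest located minimum. At B3LYP/def2-SVP the barrier is 35.3 kcal/mol for the 2-fluorophenyl member and 38.4 kcal/mol for the oxazol-2-yl member: the 2-fluorophenyl member has the lower barrier, by 3.1 kcal/mol. At B3LYP-D3(BJ)/def2-SVP, the 2-fluorophenyl member has a barrier of 36.6 kcal/mol and the oxazol-2-yl member one of 39.4 kcal/mol, a gap of 2.8 kcal/mol with the 2-fluorophenyl member as the lower. The 2-fluorophenyl member's barrier moves by +1.3 kcal/mol from B3LYP/def2-SVP to B3LYP-D3(BJ)/def2-SVP, the oxazol-2-yl member's by +1.0 kcal/mol; the gap between the two, counted as the oxazol-2-yl member's barrier less the 2-fluorophenyl member's, changes from +3.1 kcal/mol to +2.8 kcal/mol, by 0.3 kcal/mol. For the 98 pairs counted in this class, which 80 reactions make up, barriers move by 1.6 kcal/mol in the median, gaps by 0.3 kcal/mol, each taken without its sign; in eight of ten pairs the gap moves by 0.5 kcal/mol at most; where the gap is called at B3LYP/def2-SVP, in 61 pairs, the order holds at B3LYP-D3(BJ)/def2-SVP in 56, turns in none and is too close to call in 5; this pair is one of those counted. When a further pair of the class is taken up, the gap at B3LYP/def2-SVP stands for the gap at B3LYP-D3(BJ)/def2-SVP, give or take 0.5 kcal/mol in eight cases of ten; against a gap's 0.3 kcal/mol, a barrier's own median move is 1.6 kcal/mol: twice as much or more; the 0.5 kcal/mol comes from the spread of the gaps' moves and says nothing of the error of either level. This pair's own move of the gap, 0.3 kcal/mol, lies within the 0.5 kcal/mol that covers eight cases of ten; and the order stands: the lower barrier is the 2-fluorophenyl member's at B3LYP/def2-SVP and at B3LYP-D3(BJ)/def2-SVP.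

How often such an estimate holds was counted on some computed cases of the class; for further cases it may hold less often.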